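`CS(=O)(=O)c1ccc(-c2cnc([CH2:5][C@@:2]3([OH:6])[CH2:7][C@H:1]([OH:3])[C@@H:4]([OH:10])[CH2:8][CH2:9]3)nc2-c2ccc(F)cc2)cc1`

Start with the saturated six-membered ring C2-C9-C8-C4-C1-C7, the part that moves in this molecule: `CS(=O)(=O)c1ccc(-c2cnc([CH2:5][C@@:2]3([OH:6])[CH2:7][C@H:1]([OH:3])[C@@H:4]([OH:10])[CH2:8][CH2:9]3)nc2-c2ccc(F)cc2)cc1` You will find hydroxyl groups on C1, C2 and C4, and C2 also holds C5, the methylene carbon that leads out to the pyrimidine ring. What happens to this ring? What happens here is a cyclohexane ring passing out of its chair. How do its groups stand at the outset? C5 on C2 is equatorial, O6 on C2 is axial, O10 on C4 is axial and O3 on C1 is axial in the starting chair. The path starts from this chair, which need not be the lower one. The source of the energies and geometries is a neural network potential named OrbMol v2. Where does the ring go? A chair stands at the start and a twist-boat at the end.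

The forecaster judged the starting chair unusually comfortable for an isolated molecule: O6 and O3 stood on the same face with only C7 between them, and a hydrogen bond between those hydroxyls seemed to more than repay their small steric cost. O10 was thought to add little at the start, and the equatorial arm through C5 could bring a pyrimidine nitrogen near the hydrogen on O6 for further comfort. Leaving the chair meant crossing a half-chair-like region with eclipsing along the ring bonds, and the forecaster took the barrier of the parent ring as a baseline. Stretching the hydrogen bond between O6 and O3 was expected to add a little to that baseline, and eclipsing at the substituted carbons C1 and C4 a little more. Against this, O3 and O10 were seen to swing toward a gauche relation, offering a new contact and partial compensation late in the climb. The twist-boat was pictured as losing some of the old hydrogen bond geometry while keeping a distorted contact, gaining the link between O3 and O10, and relieving axial crowding. These effects seemed to cancel, and the forecast settled on an end point near the parent value and a barrier a little above the parent's.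

Now for the numbers. The potential was trained to match ωB97M-V with def2-TZVPD. How tall is the barrier? The zero is the starting form, with gas-phase electronic energy, where nothing else is named. The ring needs a climb of 11.7 kcal/mol in electronic energy to the saddle point, and the same step carries a free energy barrier of 11.9 kcal/mol at 298 K (Grimme's treatment of low modes). The path began from a single starting conformer. How did the forecast do on that climb? The guess of 10.8 kcal/mol for the barrier in electronic energy turned out 0.9 kcal/mol too low. And the far end of the path? The second minimum sits 6.5 kcal/mol above the first in electronic energy. In free energy at 298 K, end minus start is 5.8 kcal/mol. The guess for end minus start in electronic energy, 5.2 kcal/mol, came out 1.3 kcal/mol too low. The twist-boat faces a barrier of 5.2 kcal/mol in electronic energy for the way back. What does the pucker do along the path? The ring's puckering amplitude reads 0.57 Å in the transition state, against 0.56 Å in the chair and 0.77 Å in the twist-boat. Other ways out of this chair, and the other chair, were not computed.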